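`c1ccc([C:8]#[N+:3][CH2-:9])cc1.c1coc(C[C:1]#[CH:4])n1>>c1ccc([C:8]2=[N:3][CH2:9][CH:4]=[C:1]2Cc2ncco2)cc1`

`c1ccc([C:8]#[N+:3][CH2-:9])cc1.FC(F)(F)C[C:1]#[CH:4]>>FC(F)(F)C[C:1]1=[CH:4][CH2:9][N:3]=[C:8]1c1ccccc1`

As drawn, from left to right, either reaction is a 1,3-dipolar cycloaddition of a nitrile ylide to an alkyne.

The single change between the two structures lies on the alkyne: the oxazol-2-yl member carries an oxazol-2-yl group where the trifluoromethyl member carries a trifluoromethyl group. The ylide is the same molecule in both reactions. Its chain runs from C8, which bears a phenyl group, through N3, which carries the formal positive charge, to the methylene carbon C9, which carries the formal negative charge. The alkyne is terminal: C4 bears a hydrogen and C1 bears a methylene carbon. The changed group is attached to that methylene carbon, and this one carbon separates the group from the reacting atom C1. The oxazol-2-yl group is a ring of five atoms, one oxygen, one nitrogen and three carbons, attached through the carbon between oxygen and nitrogen. The trifluoromethyl group is a carbon bearing three fluorines. In both reactions two bonds form, C8-C1 and C9-C4, and no bond breaks. C1-C4, drawn triple in the alkyne, is drawn double in the product. The carbon-nitrogen triple bond of the ylide is a double bond in the product. Each product holds a five-membered ring with one nitrogen atom. That ring is built from N3, C9, C4, C1 and C8, and the phenyl group and the methylene carbon with the changed group stand on the neighbouring ring atoms C8 and C1.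

Gaps of 1.0 kcal/mol or less are left uncalled; for either member a barrier is the height above the separated molecules; the barriers are given in electronic energy, in the gas phase; the geometries come from B3LYP-D3(BJ)/def2-SVP for both levels. At B3LYP/def2-SVP the calculation gives 13.4 kcal/mol for the oxazol-2-yl member and 10.4 kcal/mol for the trifluoromethyl member; the gap is 3.0 kcal/mol, and the lower barrier is the trifluoromethyl member's. At B3LYP-D3(BJ)/def2-SVP the barrier is 2.3 kcal/mol for the oxazol-2-yl member and 4.2 kcal/mol for the trifluoromethyl member; the oxazol-2-yl member's is the lower by 1.9 kcal/mol. The change from B3LYP/def2-SVP to B3LYP-D3(BJ)/def2-SVP moves the oxazol-2-yl member's barrier by -11.1 kcal/mol and the trifluoromethyl member's by -6.2 kcal/mol: the gap (the trifluoromethyl member's barrier less the oxazol-2-yl member's) goes from -3.0 kcal/mol to +1.9 kcal/mol and so moves by 4.9 kcal/mol. For the 242 pairs counted in this class, which 245 reactions make up, a gap moves by 0.7 kcal/mol in the median where a barrier moves by 5.9 kcal/mol (sizes alone), and by 2.1 kcal/mol or less in eight pairs of ten; taken over the 137 pairs whose gap is called at B3LYP/def2-SVP: the same order at B3LYP-D3(BJ)/def2-SVP in 104, the other order in 15, too close to call in 18; the class's count takes in this pair too. When a further pair of the class is taken up, what the gap is at B3LYP/def2-SVP serves as the estimate at B3LYP-D3(BJ)/def2-SVP, and eight of ten stay within 2.1 kcal/mol of that; a single barrier is another matter: its median move, 5.9 kcal/mol, is at least twice the gap's, 0.7 kcal/mol; the 2.1 kcal/mol comes from the spread of the gaps' moves and says nothing of the error of either level. This pair's own move of the gap, 4.9 kcal/mol, lies beyond the 2.1 kcal/mol that covers eight cases of ten; and the order is turned round: the lower barrier is the trifluoromethyl member's at B3LYP/def2-SVP and the oxazol-2-yl member's at B3LYP-D3(BJ)/def2-SVP.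

How often such an estimate holds was counted on some computed cases of the class; for further cases it may hold less often.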